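Which bonds, named by their atom labels, have to be made and broken in `CCC(=O)[N-:7][N+:1](C)=[CH2:3].Cl[C:8]#[CH:6]>>CCC(=O)[N:7]1[N:1](C)[CH2:3][CH:6]=[C:8]1Cl`?

The step drawn here, read from left to right, is a 1,3-dipolar cycloaddition of an azomethine imine to an alkyne.

What does the azomethine imine bring to the step? Its reacting part is the chain of C3, N1 and N7. C3 is a methylene end with two hydrogens, joined to N1 by a double bond. N1 carries the formal positive charge and a methyl group. N7 is joined to N1 by a single bond, carries the formal negative charge and bears the propanoyl group through that group's carbonyl carbon. The two formal charges stand on neighbouring nitrogens, and the molecule as a whole is neutral.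

What does the other molecule bring? Chloroacetylene, `[CH:6]#[C:8]Cl`, is a chain of two carbons joined by a triple bond. C6 bears one hydrogen, and C8 bears the chlorine.

Which atom joins which? The methylene end C3 joins the hydrogen-bearing carbon C6, and N7 joins the chlorine-bearing carbon C8. C3-C6 forms. N7-C8 forms. These are the two new bonds, and no bond breaks in this step.

Which bonds change their order? C3-N1 drops to a single bond. C6-C8 drops to a double bond. The bond between the two nitrogens is drawn single on both sides, and the chlorine, the methyl group and the propanoyl group keep their places on C8, N1 and N7.

What is new in the product, `CCC(=O)[N:7]1[C:8](Cl)=[CH:6][CH2:3][N:1]1C`? It holds a five-membered ring of N7, N1, C3, C6 and C8, with one double bond in the ring, between C6 and C8. C8 now bears both the chlorine and N7, and neither nitrogen carries a formal charge.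

In this class two molecules meet at the saddle point; level, geometries and harmonic frequencies: B3LYP-D3(BJ)/def2-SVP; ideal gases, 298.15 K, 1 atm each; barriers count from the separated molecules. Added here are the changes in zero-point energy and thermal enthalpy and the entropy term, which is minus the temperature times the change in entropy. The barrier goes from 5.8 kcal/mol in electronic energy to 18.9 kcal/mol in free energy: by +13.1 kcal/mol. The entropy term alone comes to +12.8 kcal/mol: at the saddle point two molecules move as one unit, and free motion has turned into vibration. Four in five of 54 counted reactions of the class show a correction from +11.7 kcal/mol to +15.0 kcal/mol, median +13.2 kcal/mol; here it lies inside that range. Among these reactions a correction of +13.2 kcal/mol brought the electronic barrier to the one in free energy, within a margin of 1.8 kcal/mol, in at least four cases in five. Here: 5.8 kcal/mol plus 13.2 kcal/mol makes 19.0 kcal/mol, against 18.9 kcal/mol computed: 0.1 kcal/mol apart, inside the margin.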